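`C[C@H]1C[NH:8][C@H:7]1[C:4]#N`

The cyano group sits on C7, a ring carbon bonded directly to the ring nitrogen N8, in the reaction `C[C@H]1C[NH:8][C@H:7]1[C:4]#N>>C[C@H]1C[NH+:8]([C:4]#N)[CH-:7]1`. In this step a carbon-nitrogen bond forms and a carbon-carbon bond breaks; the steps of its class, steps that start from one molecule, taken from two public data sets and computed anew, all share this pattern of bonds between the same elements. The sorting looks at the changing bonds and at which of them share an atom, at nothing beyond in the molecule; the members hold up to 10 non-hydrogen atoms. The reactant `C[C@H]1C[NH:8][C@H:7]1[C:4]#N` is an azetidine, a four-membered ring of three carbons and one nitrogen, and it carries no formal charge. C7 bears one hydrogen and, through the carbon C4, the cyano group; its other ring neighbour is the carbon that bears the methyl group. N8 bears one hydrogen, and its other ring neighbour is a methylene carbon. C4 stands two bonds from N8, with C7 between them. The step carries the cyano group from one reacting ring atom to its neighbour: C7-C4 breaks and N8-C4 forms in the same step. In the product `C[C@@H]1[CH-:7][NH+:8]([C:4]#N)C1`, N8 bears the cyano group beside its hydrogen and has a positive formal charge, while C7 bears one hydrogen and a negative formal charge. C7 is drawn with a defined configuration in the reactant, and the product drawing gives it none. Counted from the minimum at the reactant end of the path: electronic energies, gas phase, geometries from B3LYP-D3(BJ)/def2-SVP throughout. The barrier of this step: 87.8 kcal/mol at B3LYP/def2-SVP; 88.1 kcal/mol at B3LYP-D3(BJ)/def2-SVP; the move, +0.3 kcal/mol. Of its class 297 steps are computed alike: for them that move has a median of -0.3 kcal/mol, and eight of ten lie between -1.0 kcal/mol and +0.4 kcal/mol: this step lies inside that span. In the median the class hardly moves, by -0.3 kcal/mol: what matters is the allowance; what carries over to a next step computed alike is the barrier at B3LYP/def2-SVP plus the class's median, with an allowance of 0.7 kcal/mol, as an estimate of the barrier at B3LYP-D3(BJ)/def2-SVP: it held in eight of ten or more of these steps. Taken as it is, this step's barrier at B3LYP/def2-SVP misses the one at B3LYP-D3(BJ)/def2-SVP by 0.3 kcal/mol; with the median added it reads 87.5 kcal/mol and misses by 0.6 kcal/mol: within the allowance; for this one step adding the median widens the miss. This step is one of the 297 steps counted.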